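Exam question: follow the reaction `C=C[C:4]#[N+:3][O-:1].COC(=O)[C:5](OC(C)=O)=[CH2:7]>>C=C[C:4]1=[N:3][O:1][C@:5](OC(C)=O)(C(=O)OC)[CH2:7]1` along its path from the reactant end to the product end, and give the position of the transition state, the barrier and the sequence of the bond changes.

Answer: the first reactant, `C=C[C:4]#[N+:3][O-:1]`, carries a vinyl group on C4, and C4 is joined to N3 by a triple bond. N3 bears the formal positive charge and is bonded to O1, which bears the formal negative charge. In the other reactant, `[CH2:7]=[C:5](OC(C)=O)C(=O)OC`, C5 and C7 are joined by a double bond. C7 is a methylene end with two hydrogens and no other group. C5 carries two groups: an acetoxy group, bound through its oxygen, and a methyl ester group, bound through its carbonyl carbon. As drawn, the vinyl group stays on C4 and both groups stay on C5.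

As drawn, from left to right, this step is a 1,3-dipolar cycloaddition of a nitrile oxide to an alkene.

Reading across the arrow, C4-C7 forms and O1-C5 forms. C7-C5 drops to a single bond, and C4-N3 drops to a double bond. The product `C=C[C:4]1=[N:3][O:1][C@:5](OC(C)=O)(C(=O)OC)[CH2:7]1` holds a ring of five atoms. Going round that ring, the atoms are C4, N3, O1, C5 and C7 in turn. In the drawn product, C5 is bonded to O1, to C7, to the acetoxy oxygen and to the ester carbon.

Three things remain open from the drawings alone: the place of the transition state, the height of the barrier, and the sequence of C4-C7 and O1-C5.

For the numbers to come, unless something else is named, an energy here is an electronic energy at B3LYP-D3(BJ)/def2-SVP in the gas phase, and a barrier is counted from the complex of the two partners. The bond orders are of Wiberg's kind, in the IAO basis.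

Where does the transition state lie? The transition state comes at 27% of the stretch of the path in which the bonds change. And how far have the bond changes come there? Judged by how far the bond changes have come at the transition state, 23% on average (under 40% early, over 60% late), the transition state is early; the per cent of the stretch says where it lies on the way, which is another measure.

The atoms to look at now are C4 and C7, and O1 and C5. At 26% of the stretch of the path in which the bonds change the electronic energy at B3LYP-D3(BJ)/def2-SVP in the gas phase is 15.9 kcal/mol above the complex of the two partners, with C4-C7 at 2.18 Å (bond order 0.29), O1-C5 at 2.45 Å (0.14).

How high is the barrier for this step? The calculation gives a barrier of 15.9 kcal/mol in electronic energy above the complex of the two partners at B3LYP-D3(BJ)/def2-SVP in the gas phase. Beside it stands a barrier of 18.9 kcal/mol in electronic energy above the complex of the two partners at ωB97M-V/def2-TZVP//B3LYP-D3(BJ)/def2-SVP in the gas phase.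

The path runs in one stage. Do C4-C7 and O1-C5 change together or one after the other? Along the path C4-C7 changes before O1-C5. C4-C7 is half changed at 38% of the stretch of the path in which the bonds change, and O1-C5 is half changed at 64% of that stretch.

Turn once more to C4-C7 and O1-C5, the two bonds that close the ring. At 97% of the stretch of the path in which the bonds change the electronic energy at B3LYP-D3(BJ)/def2-SVP in the gas phase is 27.1 kcal/mol below the complex of the two partners, with C4-C7 at 1.51 Å (bond order 0.98), O1-C5 at 1.58 Å (0.82). At 97% of that stretch the path is not yet at its end: the energy there lies 5.8 kcal/mol above the minimum at the product end of the path. In the calculation the step has a -32.9 kcal/mol reaction energy in electronic energy between the minima at the two ends of the path at B3LYP-D3(BJ)/def2-SVP in the gas phase. This step's reaction energy is better taken from ωB97M-V/def2-TZVP, which on the same geometries gives -43.5 kcal/mol.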